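`CC(C)/[N:4]=[CH:8]/[O:1][c:5]1ccccc1`

A: On the left, C8 carries one hydrogen, a double bond to N4 and a single bond to O1. N4 bears the isopropyl group, and O1 bears the phenyl ring through C5.

B: And the step as drawn?

A: `CC(C)/[N:4]=[CH:8]/[O:1][c:5]1ccccc1>>CC(C)[N:4]([CH:8]=[O:1])[c:5]1ccccc1`

B: Which bonds change?

A: C5-N4 forms and C5-O1 breaks. C8-N4 drops to a single bond, and O1-C8 rises to a double bond.

A: The step drawn here, read from left to right, is a Chapman rearrangement.

B: What would one expect from these structures alone?

A: The forecaster pictured a single shift with N4, C8, O1 and C5 all bound at once. The forecaster reasoned that the unsubstituted phenyl ring would be a poor acceptor at C5. It reasoned that the geometry would keep N4 from good overlap with the ring. The forecaster concluded that both points would raise the barrier.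

B: And the energy of the whole step?

A: The forecaster expected the step to release energy. It reasoned that the new carbon-oxygen double bond would be much stronger. The forecaster assumed that the aryl-nitrogen bond would repay the lost aryl-oxygen bond. It thought that conjugation of the N4 lone pair with the phenyl ring would help a little.

B: How high is the barrier, then?

A: What follows is electronic energy at ωB97M-V/def2-TZVP on geometries from B3LYP-D3(BJ)/def2-SVP in the gas phase wherever nothing else is named, with each barrier counted from the reactant at its lowest located minimum. The calculation finds a barrier in electronic energy above the reactant at its lowest located minimum at ωB97M-V/def2-TZVP//B3LYP-D3(BJ)/def2-SVP in the gas phase that comes to 45.1 kcal/mol. The blind forecast of 42.0 kcal/mol for the barrier in electronic energy above the reactant at its lowest located minimum at ωB97M-V/def2-TZVP//B3LYP-D3(BJ)/def2-SVP in the gas phase lies 3.1 kcal/mol under the calculated value.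

B: Is there another place to start the count?

A: The end of the path itself is a starting point of its own, and there the calculation has a barrier in electronic energy above the minimum at the reactant end of the path at ωB97M-V/def2-TZVP//B3LYP-D3(BJ)/def2-SVP in the gas phase that comes to 45.1 kcal/mol.

B: What do other levels give?

A: On the geometries optimised at B3LYP-D3(BJ)/def2-SVP, the saddle point's and those of the minima on both sides, the barrier in electronic energy above the reactant at its lowest located minimum in the gas phase comes to 45.5 kcal/mol at B3LYP-D3(BJ)/def2-SVP, 43.5 kcal/mol at PBE0-D3(BJ)/def2-TZVP, 46.8 kcal/mol at ωB97X-D/def2-SVP and 45.1 kcal/mol at ωB97M-V/def2-TZVP.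

B: Measured against the level of the geometries?

A: Set against B3LYP-D3(BJ)/def2-SVP, PBE0-D3(BJ)/def2-TZVP//B3LYP-D3(BJ)/def2-SVP lowers the barrier, counted from the reactant at its lowest located minimum, by 2.0 kcal/mol, both in electronic energy in the gas phase. The remaining comparison runs the other way: set against B3LYP-D3(BJ)/def2-SVP, ωB97X-D/def2-SVP//B3LYP-D3(BJ)/def2-SVP raises the barrier, counted from the reactant at its lowest located minimum, by 1.3 kcal/mol, both in electronic energy in the gas phase.

B: And a continuum around the molecule?

A: Going from the gas phase to a conductor-like polarizable continuum model of toluene at B3LYP-D3(BJ)/def2-SVP, in electronic energy, lowers the barrier, counted from the reactant at its lowest located minimum, by 1.5 kcal/mol.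

B: The second model of that solvent?

A: Going from the gas phase to the SMD (solvation model based on density) continuum model of toluene at B3LYP-D3(BJ)/def2-SVP, in electronic energy, lowers the barrier, counted from the reactant at its lowest located minimum, by 1.6 kcal/mol.

B: Now the other solvent.

A: Going from the gas phase to a conductor-like polarizable continuum model of acetonitrile at B3LYP-D3(BJ)/def2-SVP, in electronic energy, lowers the barrier, counted from the reactant at its lowest located minimum, by 2.7 kcal/mol. The second model completes the set: going from the gas phase to the SMD (solvation model based on density) continuum model of acetonitrile at B3LYP-D3(BJ)/def2-SVP, in electronic energy, lowers the barrier, counted from the reactant at its lowest located minimum, by 3.1 kcal/mol.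

B: Where does the step lead?

A: The path ends with a reaction energy of -17.3 kcal/mol in electronic energy between the minima at the two ends of the path at ωB97M-V/def2-TZVP//B3LYP-D3(BJ)/def2-SVP in the gas phase. The geometry's own level has a reaction energy of -17.4 kcal/mol in electronic energy between the minima at the two ends of the path at B3LYP-D3(BJ)/def2-SVP in the gas phase. The separate molecules show a reaction energy of -18.8 kcal/mol in electronic energy between the separate, relaxed molecules of the two sides at ωB97M-V/def2-TZVP//B3LYP-D3(BJ)/def2-SVP in the gas phase. The blind forecast of -17.0 kcal/mol for the reaction energy in electronic energy between the separate, relaxed molecules of the two sides at ωB97M-V/def2-TZVP//B3LYP-D3(BJ)/def2-SVP in the gas phase lies 1.8 kcal/mol over the calculated value and counts as a hit.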